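In `[CH:5]#[N+:6][CH2-:1].C1CC[C:3](C2CC2)=[CH:4]C1>>C1CC[C@:3]2(C3CC3)[CH:5]=[N:6][CH2:1][C@@H:4]2C1`, the bonds to be made are C5-C3 and C1-C4, and none has to be broken. As drawn, from left to right, this step is a 1,3-dipolar cycloaddition of a nitrile ylide to an alkene. The nitrile ylide `[CH:5]#[N+:6][CH2-:1]` is a chain of three atoms, C5, N6 and C1, with a formal positive charge on N6 and a formal negative charge on C1. C5 bears one hydrogen and is joined to N6 by a triple bond, and C1 is a methylene end. The alkene `[CH:4]1=[C:3](C2CC2)CCCC1` is a cyclohexene ring with its double bond between C3 and C4. C3 bears a cyclopropyl group and no hydrogen, while C4 bears one hydrogen. C5 attaches to the alkene carbon with the cyclopropyl group, and C1 to the alkene carbon with the hydrogen. C3-C4 drops to a single bond, the carbon-nitrogen triple bond becomes a double bond, and the formal charges are gone. New in the product `[CH:5]1=[N:6][CH2:1][C@@H:4]2CCCC[C@:3]12C1CC1` is a five-membered ring of C1, N6, C5, C3 and C4, fused to the six-membered carbon ring, with C3 now a quaternary carbon. Electronic energies in the gas phase, barriers from the separated molecules; both levels on geometries from B3LYP-D3(BJ)/def2-SVP. The barrier of this step: 9.2 kcal/mol at B3LYP-D3(BJ)/def2-SVP; 11.3 kcal/mol at B3LYP-D3(BJ)/def2-TZVP; the move, +2.1 kcal/mol. The moves of 250 steps computed alike in its class have the median +1.9 kcal/mol; eight of ten moves range from +1.4 kcal/mol to +2.6 kcal/mol: this step lies inside that span. What carries over to a next step computed alike is the barrier at B3LYP-D3(BJ)/def2-SVP plus the class's median, with an allowance of 0.7 kcal/mol, as an estimate of the barrier at B3LYP-D3(BJ)/def2-TZVP: of the steps counted, eight of ten or more bear that out. Left as they are, this step's two barriers are 2.1 kcal/mol apart; with the median added the sum reads 11.1 kcal/mol and misses by 0.2 kcal/mol: within the allowance. This step is not among the 250 steps counted.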